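Let us put both partners on the board and simply read them. `FC(F)(F)[C:7]#[N+:4][O-:8].C[C:1](C)=[CH:6]c1ncco1>>C[C:1]1(C)[O:8][N:4]=[C:7](C(F)(F)F)[C@H:6]1c1ncco1`

On the left we have `[O-:8][N+:4]#[C:7]C(F)(F)F`. C7 carries a trifluoromethyl group and is drawn with a triple bond to N4. N4 bears the formal plus charge and holds O8, which bears the formal minus charge. That gives us a chain of three atoms, C7, N4 and O8, with a reactive site at each end to consider.

The partner is `C[C:1](C)=[CH:6]c1ncco1`. Its double bond runs between C1 and C6, and the two ends differ. C1 carries two methyl groups. C6 carries one hydrogen and a five-membered ring holding one oxygen and one nitrogen, attached through the ring carbon that sits between those two heteroatoms.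

Now the right-hand side. Two bonds form: C7-C6 and O8-C1. The new bonds pair C7 with the ring-bearing end of the alkene and O8 with the end that has the methyl groups. They close a ring of five atoms: O8, N4, C7, C6 and C1. C6-C1, drawn double on the left, drops to a single bond. C7-N4 is drawn triple on the left and double on the right. O8-N4 is drawn single on both sides, and the formal charges are gone on the right. The trifluoromethyl group stays on C7, the methyl groups stay on C1, and the five-membered ring stays on C6.

The step drawn here, read from left to right, is a 1,3-dipolar cycloaddition of a nitrile oxide to an alkene.

We want positions and heights from the path, so we fix our terms on the board. The setting, unless another is named: electronic energy, B3LYP-D3(BJ)/def2-SVP, the gas phase, with a barrier measured from the complex of the two partners. The bond orders are of Wiberg's kind, in the IAO basis and the charges are IAO charges.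

We keep our eyes on two pairs of atoms, C7 with C6 and O8 with C1. At 2% of the stretch of the path in which the bonds change, the electronic energy at B3LYP-D3(BJ)/def2-SVP in the gas phase is 10.0 kcal/mol above the complex of the two partners, with C7-C6 at 2.53 Å (bond order 0.06), O8-C1 at 2.65 Å (0.05).

Where does the transition state lie? The transition state comes at 29% of the stretch of the path in which the bonds change.

How high is it? The climb comes out as a barrier of 15.2 kcal/mol at B3LYP-D3(BJ)/def2-SVP in the gas phase, in electronic energy, above the complex of the two partners. Beside it stands a barrier of 17.4 kcal/mol at ωB97M-V/def2-TZVP//B3LYP-D3(BJ)/def2-SVP in the gas phase, in electronic energy, above the complex of the two partners.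

How far have the bond changes come at that saddle point? Judged by how far the bond changes have come at the transition state, 25% on average (under 40% early, over 60% late), the transition state is early; the per cent of the stretch says where it lies on the way, which is another measure. Along the path the bonds change in one stage.

Back to C7-C6 and O8-C1. At 73% of the stretch of the path in which the bonds change, the electronic energy at B3LYP-D3(BJ)/def2-SVP in the gas phase is 10.1 kcal/mol below the complex of the two partners, with C7-C6 at 1.69 Å (bond order 0.86), O8-C1 at 1.95 Å (0.61).

At 73% of that stretch the path is not yet at its end: the energy there lies 26.9 kcal/mol above the minimum at the product end of the path. The calculation gives a -37.0 kcal/mol reaction energy at B3LYP-D3(BJ)/def2-SVP in the gas phase, in electronic energy, between the minima at the two ends of the path. On the same geometries the more reliable ωB97M-V/def2-TZVP gives this step a reaction energy of -48.5 kcal/mol.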